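The problem as set concerns the step `C[C:4]1=[C:3](C)[C:9](C)(N)[CH:2]1N>>C[C:4](=[CH:2]/N)/[C:3](C)=[C:9](\C)N`, in which the substituted cyclobutene `CC1=C(C)C(C)(N)C1N` gives the open-chain diene `CC(=C/N)/C(C)=C(\C)N`. Asked for are the barrier of this step and its reaction energy. On the convention: energies are given in electronic energy at B3LYP-D3/TZVP in the gas phase, unless something else is named, and a barrier is counted from the reactant as the data set optimised it on its own. The RGD1 data set reports no path followed from this saddle point at a DFT level; it assigned the saddle point to this reaction with a trained classifier; the energies, at B3LYP-D3/TZVP, are the set's own, and the bond orders and charges are ours, at B3LYP-D3(BJ)/def2-SVP on the set's geometries. The data set lists this step in the opposite direction: the side told here as the reactant is the one that it lists as the product, and the barrier told here is counted from the data set's own energies of the saddle point and of that side.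

The solution begins with the drawn structures. The reactant holds a ring of four carbon atoms, C4, C3, C9 and C2. C3 and C4 are joined by the ring double bond, and each carries a methyl group. C9 carries a methyl group and an amino group, and C2 carries a hydrogen and an amino group. In the product the ring is gone and one molecule remains. C9-C2 breaks. C3-C9 rises to a double bond, C4-C2 rises to a double bond, and C3-C4 drops to a single bond. The four reacting atoms are the four ring atoms themselves, so the transition state is a ring of four atoms in which one sigma bond is given up and the pi bonds are redistributed over the other three.

Two questions remain for the solver: how high the barrier is, and how long the breaking bond is at the saddle point.

On the barrier, the forecaster reasoned that the amino groups on the two carbons of the breaking bond should feed lone-pair density into the developing pi system. It reasoned that two such groups should bring the barrier below that of a ring bearing only hydrogen or methyl groups. The forecaster thought that the methyl groups would add some stabilisation of the diene, and that the double substitution at one ring carbon would weaken the breaking bond in the reactant. For this case the calculation gives a barrier in electronic energy at B3LYP-D3/TZVP in the gas phase (above the reactant as the data set optimised it on its own) that comes to 30.8 kcal/mol. On the height of the barrier: the blind forecast of 24.0 kcal/mol for the barrier in electronic energy at B3LYP-D3/TZVP in the gas phase (above the reactant as the data set optimised it on its own) came out 6.8 kcal/mol too low.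

On the geometry, the forecaster expected a rather early saddle point. It reasoned that the amino groups should move it somewhat earlier, so that the separation should lie at the short side of the range it considered. The calculated saddle point has C9-C2 at 2.24 Å at the transition state. On this distance: the forecast of 2.14 Å for C9-C2 came out 0.10 Å too short, which counts as a hit.

How far the bonding has changed at that geometry is a separate question, and it needs a definition: charges are IAO charges and bond orders are Wiberg bond orders in the IAO basis, at B3LYP-D3(BJ)/def2-SVP on the data set's geometries. The breaking bond retains a bond order of 0.41 for C9-C2 at the transition state, and on its share of change, C9-C2 has made 56% of its change in bond order. The two ring bonds next to it show a bond order of 1.23 for C3-C9 and a bond order of 1.27 for C4-C2. The bond opposite it in the ring shows a bond order of 1.51 for C3-C4. On the position of the saddle point between the two sides: the transition state is central. The charges on the two carbons of the breaking bond are 0.12 e on C9 at the transition state and -0.07 e on C2.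

What is left is the energy balance between ring and diene. For it the calculation gives a reaction energy of -13.2 kcal/mol in electronic energy at B3LYP-D3/TZVP in the gas phase (between the molecules of the two sides, each as the data set optimised it on its own). Closing the diene back to the ring meets a reverse barrier in electronic energy at B3LYP-D3/TZVP in the gas phase (above the product as the data set optimised it on its own) that comes to 44.0 kcal/mol.

The answer: a barrier of 30.8 kcal/mol in electronic energy at B3LYP-D3/TZVP in the gas phase (above the reactant as the data set optimised it on its own); a reaction energy of -13.2 kcal/mol in electronic energy at B3LYP-D3/TZVP in the gas phase (between the molecules of the two sides, each as the data set optimised it on its own).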